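A: Let us walk along the drawn step, from the chlorinated ring at the far end to the metal. `[Au+:2]<-1(<-[P:4](C(C)C)(C(C)C)C(C)C)<-[C:1](#[C:5]1c1ccc(c(Oc2ccc(CNc3cccc(c3)Cl)cc2)c1[NH2:3])Cl)C>>[Au:2]([C:5]1c2ccc(c(c2[NH2+:3][C:1]=1C)Oc1ccc(cc1)CNc1cc(Cl)ccc1)Cl)<-[P:4](C(C)C)(C(C)C)C(C)C`

B: That ring carries a secondary amine, and a methylene joins this nitrogen to a further ring. An oxygen links that ring to the central ring, which also holds chlorine and the amine N3. N3 sits on the ring carbon beside the one carrying C5, and the alkyne runs from C5 to C1, which bears a methyl group. The walk ends at Au2.

A: An arrow in the drawing marks a ligand atom that lends electrons to the metal, and neighbouring carbons with arrows are held side-on as one unit. Here C5 and C1 form that unit. The ligands of Au2 at the start include triisopropylphosphine.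

B: The step is the attack of an ortho heteroatom on an aryl alkyne bound to gold. As drawn, C1-N3 forms, and Au2-C1 breaks. The energies and geometries were produced by OrbMol v2, a neural network potential. The whole is a cation with one charge, taken without a counterion.

A: A forecaster went first, with the kind of step, the drawing and a short note on the start, and with no number.

B: The forecaster pictured gold holding the alkyne side-on opposite a strongly donating phosphine, a ligand that left the metal a slightly weaker activator yet stabilised the vinyl gold product well. It thought gold had to slip towards a sigma bond at C5 as the ring closed, leaving C1, with its methyl group, open to attack by N3. It judged the aniline nitrogen a poor nucleophile, its lone pair shared with the ring and pulled on further by the chloro and aryloxy groups. It also saw the rigid arene forcing an awkward endo approach on a linear alkyne that had to bend, and it settled on a moderate barrier with a fairly late saddle. For the energy of the step, it weighed strong new sigma bonds against a charge left on an unrelieved ammonium centre in the gas phase, which the neighbouring aryloxy oxygen only partly soothed through a hydrogen bond. It committed to a mildly exothermic step.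

A: What did the calculation give for the atoms?

B: OrbMol v2 aims to copy ωB97M-V/def2-TZVPD. C1-N3 passes from 2.29 Å at the top of the barrier to 1.51 Å in the final form. For C1-N3 in the transition state the guess was 2.00 Å, 0.29 Å too short. Au2-C1 passes from 2.29 Å in the starting form to 2.69 Å at the top of the barrier and to 3.04 Å in the final form. On Au2-C1 in the transition structure the forecaster named 2.60 Å, which is 0.09 Å too short. Au2-C5 moves from 2.33 Å in the starting form to 2.11 Å at the top of the barrier and to 2.07 Å in the final form. C5-C1 moves from 1.23 Å in the starting form to 1.26 Å at the top of the barrier and to 1.33 Å in the final form. The angle Au2-C5-C1 moves from 73° in the starting form to 103° at the top of the barrier and to 125° in the final form. The angle P4-Au2-C5 is 177° at the top of the barrier and 178° in the final form.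

A: And for the energies?

B: Gas-phase electronic energy is meant, counted from the starting minimum; electronic energies were corrected by a small network trained on like steps at ωB97M-V/def2-TZVPD. This step has a barrier of 14.6 kcal/mol. The barrier comes from one starting conformer. For the barrier the guess came to 13.0 kcal/mol, 1.6 kcal/mol too low. The end lies 7.0 kcal/mol below the start. For end minus start the guess was -4.0 kcal/mol, 3.0 kcal/mol too high. The surface also gives a barrier of 21.6 kcal/mol for the way back. The electronic energies hold no zero-point energy. The other steps of the cycle were not calculated.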